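A forecaster working from structures alone has the reaction as drawn, `C/[N:7]=[CH:1]/N.N/[CH:9]=[CH:3]/O>>C[N:7]1[CH:1](N)[CH:9](N)[CH:3]1O`, together with the bonds that change, the level, the medium and the question asked. Hidden from it is every number of the calculation. Partner A is `N/[CH:9]=[CH:3]/O`, which bears C3 and C9, and partner B is `C/[N:7]=[CH:1]/N`, which bears C1 and N7. In partner B, a double bond joins N7 and C1; N7 carries the methyl group and C1 carries an amino group. In partner A, a double bond joins C3 and C9; C3 carries the hydroxyl group and C9 carries an amino group. The product is a four-membered ring of N7, C1, C9 and C3, and each ring carbon keeps its substituent. Two bonds form, C1-C9 and N7-C3, while C3-C9 and C1-N7 each drop to a single bond.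

The forecaster reasoned that a concerted four-center closure of this kind is disfavored by orbital symmetry. It expected a strongly asynchronous transition state. The forecaster argued from polarity to decide which bond should lead. The forecaster judged C1 the electrophilic end of its double bond and N7 the seat of a nucleophilic lone pair. It reasoned that the hydroxyl group on C3 pushes electron density toward C9, which would make C9 the nucleophilic carbon of the enol, but that ranking is probably mistaken: C3 should be the more nucleophilic, as amino is a stronger pi donor than hydroxyl. The amino group on C9 was thought to push the other way, but the forecaster judged the enol polarization the one that suits partner B. Pairing C9 with C1 should therefore make C1-C9 the shorter forming bond at the transition state, while N7-C3 should stay the longer one. The forecaster reasoned that the barrier must pay for twisting both pi systems and bending the four-atom array before either bond is mature. The forecaster pictured one bond partly made and the other just starting, and it concluded that the transition state would be central.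

The calculation comes next, beginning with the height of the climb. For the energies, what follows is electronic energy at ωB97M-V/def2-TZVP on geometries from B3LYP-D3(BJ)/def2-SVP in the gas phase wherever nothing else is named, with each barrier counted from the separated molecules. The climb comes out first as a barrier in electronic energy above the separated molecules at B3LYP-D3(BJ)/def2-SVP in the gas phase that comes to 54.3 kcal/mol. Next comes a barrier in electronic energy above the separated molecules at ωB97M-V/def2-TZVP//B3LYP-D3(BJ)/def2-SVP in the gas phase that comes to 57.0 kcal/mol. The blind forecast of 34.0 kcal/mol for the barrier in electronic energy above the separated molecules at ωB97M-V/def2-TZVP//B3LYP-D3(BJ)/def2-SVP in the gas phase was 23.0 kcal/mol too low.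

The cost of deforming each partner is the next question. The electronic distortion energy of partner B at B3LYP-D3(BJ)/def2-SVP in the gas phase, 18.7 kcal/mol, is larger than that of partner A, 14.8 kcal/mol. On top of this cost the calculation places an electronic interaction energy of 20.7 kcal/mol between the two distorted partners at the transition state at B3LYP-D3(BJ)/def2-SVP in the gas phase. The frontier orbitals offer two possible pairings across the reacting atoms. The gap from the HOMO of partner A to the LUMO of partner B at B3LYP-D3(BJ)/def2-SVP, 6.0 eV, is smaller than the gap from the HOMO of partner B to the LUMO of partner A at B3LYP-D3(BJ)/def2-SVP, 7.6 eV.

The geometry of the saddle point comes after the energies. Along the path the bonds change in one stage, and the saddle point has a single imaginary frequency of 1064i cm-1. The optimised structure has a C1-C9 distance of 2.09 Å at the transition state. The forecast of 2.05 Å for C1-C9 was 0.04 Å too short, which counts as a hit. For the other forming bond, the same structure has an N7-C3 distance of 2.01 Å. The forecast of 2.45 Å for N7-C3 was 0.44 Å too long. The guess that C1-C9 would be the shorter forming bond does not hold. The closed ring shows a C1-C9 distance of 1.56 Å at the product end of the path and an N7-C3 distance of 1.45 Å.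

How far the electrons have moved is a separate matter from the distances. Here charges are IAO charges and bond orders are Wiberg bond orders in the IAO basis, at B3LYP-D3(BJ)/def2-SVP. Partner A has given up 0.04 e of charge at the transition state, and partner B has taken up 0.04 e of charge at the transition state. The bond order of C1-C9 at the transition state, 0.38, and that of N7-C3, 0.35, are about the same. The two other bonds of the reacting array show a C3-C9 bond order of 1.16 at the transition state and a C1-N7 bond order of 1.15. C1-C9 stands at 40% of its change in bond order, and N7-C3 stands at 35% of its change in bond order. On average the two forming bonds stand at 38% of their change in bond order, and the calculation gives a synchronicity of 0.93 at the transition state. The transition state is thus less asynchronous than the forecaster expected. On the look of the transition state, the blind forecast that the transition state would be central does not hold: this is an early transition state.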